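A forecaster saw the drawn structures and the changing bonds, but none of the calculated numbers. The step as drawn is `c1nc([C@@H](CCC(C)C)[N:9]2[C@@H](C[C@@H](CC2)CC(O)=O)c2ccc(cc2)C(F)(F)F)ncc1C(F)(F)F.[CH3:2][Cl:1]>>CC(C)CC[C@H](c1ncc(C(F)(F)F)cn1)[N@+:9]1([CH3:2])CC[C@@H](CC(=O)O)C[C@H]1c1ccc(C(F)(F)F)cc1.[Cl-:1]`. The change drawn is a halide displacement at carbon by a tertiary amine. N9 is the ring nitrogen of the substrate, and it carries three carbon substituents and no hydrogen. One of these substituent carbons bears a pyrimidine ring, and the ring carbon next to N9 bears a benzene ring. Each of these two aromatic substituents carries a trifluoromethyl group. C2 is the methyl carbon of the chloromethane. N9-C2 forms and C2-Cl1 breaks, and the products are a cation with a formal positive charge on N9 and a chloride ion.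

The forecaster reasoned that two neutral molecules would give an ion pair with nothing around them to stabilise the growing separation of charge. It reasoned that this would push the barrier up. The forecaster judged that N9 would be a poor nucleophile for a tertiary amine. It reasoned that the two substituents near N9 would draw electron density from the lone pair. It thought that they would also hinder the incoming methyl group. It expected both effects to raise the barrier. It expected attractive contact between the large substrate and the reagent to lower the number somewhat. The forecaster reasoned that C2-Cl1 would have to stretch beyond its normal length for the ion pair to hold together. It expected N9-C2 to be fairly advanced, with the nitrogen kept somewhat further off than in a small amine.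

The source of both energies and geometries is a neural network potential, OrbMol v2. The zero is the separated molecules, in gas-phase electronic energy, unless noted. For the height of the barrier, the calculation shows a barrier of 28.1 kcal/mol; the blind forecast of 32.0 kcal/mol for the barrier proved 3.9 kcal/mol too high. The computed geometry shows an angle N9-C2-Cl1 of 171° at the saddle. Charges and Wiberg bond orders are those of GFN2-xTB. The bonding at the transition state carries a bond order of 0.40 for N9-C2 at the transition state and a bond order of 0.50 for C2-Cl1. The computed chloromethane has C2-Cl1 at 1.79 Å at the start of the path. The calculation then shows C2-Cl1 measuring 2.35 Å at the saddle, and the forecast of 2.45 Å for C2-Cl1 lay 0.10 Å too long. For the new bond, the optimised structure places N9-C2 at 1.50 Å at the product end of the path. The saddle point has N9-C2 measuring 1.98 Å in the transition state, and the guess of 1.98 Å for N9-C2 turned out right to the printed digit. The path was traced from one starting conformer. The potential approximates ωB97M-V/def2-TZVPD.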